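In `CC(C)Oc1cc[c:3]([N:4]=[N+:8]=[N-:5])[n:9]c1>>CC(C)Oc1cc[c:3]2[n:4][n:8][n:5][n:9]2c1` one bond has to be made, N9-N5, and none has to be broken outright. The new bond joins the terminal nitrogen of the azide group to the ring nitrogen of the pyridine. C3 carries the azide group through N4, and C3 stands directly next to N9 in the ring. The chain of atoms from N9 through C3, N4 and N8 to N5 therefore spans four bonds, so a new bond between its two ends closes a ring of five atoms. The reactant as drawn has a positive formal charge on N8 and a negative one on N5, and C3-N4 is a single bond. The product as drawn carries no formal charge on any atom. In the new ring, C3-N4 gains double-bond character. N8-N5 is drawn as a double bond in the reactant and lies inside the new ring in the product. Nothing leaves: reactant and product are isomers, all three azide nitrogens stay in the molecule, and no hydrogen moves. The product has a five-membered ring of four nitrogens and one carbon, fused to the six-membered ring. Of the six atoms of the pyridine ring, C3 and N9 are the two that enter the new ring. The isopropoxy group stands on the ring carbon opposite C3, outside the chain of atoms that react, and it is drawn alike on both sides of the arrow. The question now is how high the barrier to this closure stands. Energies are electronic, at B3LYP-D3(BJ)/def2-SVP; the barrier is counted from the minimum at the reactant end of the path; each number in a solvent rests on single points at the gas-phase geometries and is set against the gas phase; 0.5 kcal/mol or less counts as about the same. The calculation gives the ring closure a barrier of 20.8 kcal/mol in the gas phase. With the conductor-like model, acetonitrile lowers the barrier by 1.7 kcal/mol; toluene lowers it by 0.8 kcal/mol. With SMD, acetonitrile lowers the barrier by 2.5 kcal/mol; toluene lowers it by 1.5 kcal/mol. The two continuum models part most for acetonitrile: SMD gives a barrier 0.8 kcal/mol lower than the conductor-like model. Charges are IAO charges. The labelled atoms are C3, the ring carbon that bears the azide group, N9, the ring nitrogen next to it, and N4, N8 and N5, the azide nitrogens in sequence along the chain from C3, and the bonds that change at them are N9-N5, which forms, C3-N4 and N8-N5. At the transition state the labelled atoms bear 0.36 e less charge, signs aside, than at the reactant end of the path. In every 100 steps computed alike whose labelled atoms bear over 0.10 e less charge, signs aside, at the transition state, acetonitrile in the conductor-like model lowers the barrier in 31, raises it in 34 and leaves it about the same in 35: this step belongs to the 31 with the lower barrier; in SMD acetonitrile lowers this step's barrier.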